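A methoxy group, a carbonyl oxygen and a cyanomethyl group sit on the carbons of this ring: `CO[C:6]1=[CH:4][C@@H:3](CC#N)[C:2]1=O>>CO[C:6](/[CH:4]=[CH:3]/CC#N)=[C:2]=O`.

The step drawn here, read from left to right, is an electrocyclic ring opening of a cyclobutenone to a vinylketene.

Where does each group stand in the reactant, `CO[C:6]1=[CH:4][C@@H:3](CC#N)[C:2]1=O`? The ring has four carbon atoms: C2, C3, C4 and C6. C6 bears the methoxy group and is joined by the ring's double bond to C4, which bears one hydrogen. C3 bears one hydrogen and the cyanomethyl group, a methylene that links C3 to the cyano group; C3 is the one stereocentre as drawn. C2 bears the carbonyl oxygen and lies between C3 and C6, so the carbonyl carbon has the methoxy-bearing carbon on one side and the stereocentre on the other.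

Which bonds change between these atoms? C2-C3 breaks, and the ring opens there. C6-C4 drops to a single bond. C2-C6 rises to a double bond, and C4-C3 rises to a double bond. No bond forms between atoms that stand apart in the reactant.

What lies outside these changes? The cyanomethyl group stays on C3, the methoxy group on C6 and the carbonyl oxygen on C2. None of the three links is among the bonds that change.

What is new in the product, `CO[C:6](=[C:2]=O)/[CH:4]=[CH:3]/CC#N`? It is an open chain. C2 now bears two double bonds, one to the oxygen and one to C6. The new double bond C4-C3 is drawn trans, with C6 and the cyanomethyl group on opposite sides, and C3 is no longer a stereocentre.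

Counted from the reactant at its lowest located minimum; in this class one molecule passes through the saddle point; all at B3LYP-D3(BJ)/def2-SVP in the gas phase, the geometries and harmonic frequencies too.

Added here is the change in zero-point energy, the energy that a molecule's vibrations keep even at absolute zero.

This reaction's barrier: 29.7 kcal/mol in electronic energy, 27.5 kcal/mol with zero-point energy; the correction is -2.2 kcal/mol.

606 reactions counted for the class: a median correction of -1.7 kcal/mol, four in five between -1.9 kcal/mol and -1.5 kcal/mol.

What to try on a further reaction of the class: take off 1.7 kcal/mol, allow a margin of 0.2 kcal/mol; at least four cases in five stayed inside that.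

29.7 kcal/mol less 1.7 kcal/mol leaves 28.0 kcal/mol; computed: 27.5 kcal/mol; the gap, 0.5 kcal/mol, lies outside the margin.

How often such an estimate holds was counted on some computed cases of the class; for further cases it may hold less often.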